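For the step `C[Si](C)(C)O[C:4]1=[CH:9][C:5](=[O:6])[C:8](=[O:7])[O:10]1>>C[Si](C)(C)O[C:4]([CH:9]=[C:5]=[O:6])=[O:10].[C-:8]#[O+:7]`, which bonds have to be made and broken, and how does the step stand in its class?

The step drawn here, read from left to right, is a loss of carbon monoxide from a furan-2,3-dione to an alpha-oxoketene.

The bonds to break are O10-C8 and C8-C5, and no bond joins a new pair of atoms. C8 leaves with O7 as carbon monoxide, `[C-:8]#[O+:7]`, drawn with a triple bond between the two atoms, a negative formal charge on C8 and a positive one on O7; in the reactant, C8-O7 is a double bond. The reactant, `C[Si](C)(C)O[C:4]1=[CH:9][C:5](=[O:6])[C:8](=[O:7])[O:10]1`, is a five-membered ring of four carbons and one oxygen. C8 is its ester carbonyl carbon, bonded to O7, O10 and C5. C5 is a ketone carbon, carrying O6 and bonded to C8 and C9. C9 bears one hydrogen. C4 carries the trimethylsilyloxy group, and O10 is the ring oxygen, bonded to C4 and C8. The other product, `C[Si](C)(C)O[C:4](=[O:10])[CH:9]=[C:5]=[O:6]`, is an open chain. O10-C4 rises to a double bond, and C4 is then the carbonyl carbon of a trimethylsilyl ester. C9-C4 drops to a single bond. C5-C9 rises to a double bond, and C5 is then the middle carbon of the ketene unit, double-bonded to C9 and O6.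

A reaction energy is the difference between the separate, relaxed molecules of the two sides; one set of geometries, optimised at B3LYP-D3(BJ)/def2-SVP, serves both levels; the energies are electronic, in the gas phase.

From B3LYP/def2-SVP to B3LYP-D3(BJ)/def2-SVP this step's reaction energy goes from 9.0 kcal/mol to 11.9 kcal/mol: the reaction energy shifts by +2.9 kcal/mol.

Among the 350 steps counted for this class, shifts run from +2.6 kcal/mol to +3.2 kcal/mol in eight cases of ten, with a median of +3.0 kcal/mol; among those counted, this step lies inside that span.

For a further step in this class, its reaction energy at B3LYP/def2-SVP plus 3.0 kcal/mol stands for the one at B3LYP-D3(BJ)/def2-SVP; 0.4 kcal/mol is the margin, as far as that span reaches from the median; it is the shift's spread that the margin measures: how near either level comes to the true value is another matter.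

Worked on this step, 9.0 kcal/mol plus 3.0 kcal/mol makes 12.0 kcal/mol; the value computed at B3LYP-D3(BJ)/def2-SVP is 11.9 kcal/mol; the difference, 0.1 kcal/mol, is inside the margin. On the same geometries the more reliable ωB97M-V/def2-TZVP gives this step a reaction energy of +4.3 kcal/mol.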